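I read the reactant first: `CCN[CH2:8][C:2]#[N:4]`. A secondary amine nitrogen sits in the middle. On one side it bears an ethyl group, on the other a methylene carbon that bears a cyano group. That is the whole molecule, and three channels are drawn for it.

Channel 1 works at the cyano group. C8 is the methylene carbon, C2 the cyano carbon, N4 the cyano nitrogen. C8-C2 breaks. C8-N4 forms. The product is `[C-]#[N+]CNCC`, with the same three atoms joined the other way round.

Channel 2 needs the labels of `C[CH2:6][NH:9][CH2:8]C#N`. C6 is the ethyl carbon next to the amine nitrogen N9, and it holds H6. C8 holds H8. C6-H6 breaks. C8-H8 breaks. H6-H8 forms. The product side is `C[CH+:6][NH:9][CH:8]=C=[N-]` and `[H][H]`, drawn with a formal positive charge on C6 and a formal negative charge on the terminal nitrogen.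

Channel 3 uses the same C6, H6 and N9. C6-H6 breaks. N9-H6 forms. The product `C[CH-:6][NH2+:9]CC#N` is drawn with a formal negative charge on C6 and a formal positive charge on N9.

Before any number, I note what a blind forecaster made of this fork. The forecaster reasoned that channel 1 keeps the cyano pi system intact and gives a closed-shell product. It expected that the neighbouring amine nitrogen would ease any positive charge on the migrating carbon. The forecaster expected that channel 1 would have the smallest barrier. The forecaster thought that the hydrogen shift of channel 3 should be costly, and it reasoned that the carbanion would gain nothing from the cyano group on the other side of the nitrogen. The forecaster argued that channel 3 involves only one hydrogen and one new bond, so it should stay below channel 2. The forecaster judged that channel 2, with two bonds to hydrogen to break and a charge-separated product, should have the highest barrier.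

Now I need energies, and a convention for them: energies are given in electronic energy at ωB97X-D3/def2-TZVP in the gas phase, unless something else is named, and a barrier is counted from the reactant as the data set optimised it. The energies at ωB97X-D3/def2-TZVP are those of the data set of Grambow, Pattanaik and Green; the set checked for each saddle point that the motion of the imaginary mode fits the bonds that change and reports no path followed down from any of them; bond orders, charges and any energy named at B3LYP-D3(BJ)/def2-SVP are ours, on the data set's geometries. On the ranking, the blind forecast that the barriers would rise in the order channel 1, channel 3 and channel 2 does not hold: in rising order of the barrier in electronic energy at ωB97X-D3/def2-TZVP in the gas phase (above the reactant as the data set optimised it): channel 1, 48.6 kcal/mol; channel 2, 70.7 kcal/mol; channel 3, 87.4 kcal/mol.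

I commit to the verdict: channel 1 has the smallest barrier of the channels told here. For the gap to the next channel, the barrier in electronic energy at ωB97X-D3/def2-TZVP in the gas phase (above the reactant as the data set optimised it) of channel 2 lies 22.1 kcal/mol above that of channel 1. For the third, the barrier in electronic energy at ωB97X-D3/def2-TZVP in the gas phase (above the reactant as the data set optimised it) of channel 3 lies 38.8 kcal/mol above that of channel 1.

What do the product sides look like in energy? The calculation has them in rising order of the reaction energy in electronic energy at ωB97X-D3/def2-TZVP in the gas phase (between the two sides as the data set optimised them): channel 1, 17.8 kcal/mol; channel 2, 54.0 kcal/mol; channel 3, 71.4 kcal/mol.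

Next I ask how far each bond has come at each saddle point. One convention: the charges are IAO charges and the bond orders are of Wiberg's kind, in the IAO basis, at B3LYP-D3(BJ)/def2-SVP on the data set's geometries.

Channel 1 is my starting case. There C8-C2 has made 68% of its change in bond order at the transition state of channel 1, and C8-N4 has made 20% of its change in bond order. I set the two side by side: C8-C2 is further along than C8-N4 at the transition state of channel 1. As to its position, the transition state of channel 1 is central. The three reacting atoms carry a charge of -0.03 e on C8 at the transition state of channel 1, a charge of -0.24 e on C2 and a charge of -0.32 e on N4.

Channel 2 next. For the two bonds to hydrogen, C6-H6 has made 67% of its change in bond order at the transition state of channel 2, and C8-H8 has made 68% of its change in bond order. Side by side: at the transition state of channel 2, C8-H8 and C6-H6 are about equally far along. For the new bond, H6-H8 has made 61% of its change in bond order at the transition state of channel 2. The two hydrogens show a charge of -0.04 e on H6 and a charge of 0.01 e on H8. Its position: the transition state of channel 2 is late.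

Channel 3 remains. Here C6-H6 has made 70% of its change in bond order at the transition state of channel 3, and N9-H6 has made 66% of its change in bond order. The shifting hydrogen and its two neighbours carry a charge of 0.32 e on H6, a charge of -0.41 e on C6 and a charge of -0.32 e on N9. I close on its position: the transition state of channel 3 is late.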